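`FC(F)(F)c1cccc([C:2]2=[CH:3][CH:6]=[CH:9][C@H:7]2[SiH3:1])c1`

The bond to be made is Si1-C9 and the bond to be broken is Si1-C7, and you can find both in the reaction as drawn: `FC(F)(F)c1cccc([C:2]2=[CH:3][CH:6]=[CH:9][C@H:7]2[SiH3:1])c1>>FC(F)(F)c1cccc([C:2]2=[CH:7][C@H:9]([SiH3:1])[CH:6]=[CH:3]2)c1`. The step drawn here, read from left to right, is a [1,5]-sigmatropic shift of a silyl group around a cyclopentadiene ring.

Now look at the reactant. What does its ring contain? Five carbons, in the sequence C2, C3, C6, C9, C7, closed by the bond from C7 back to C2. Two of the ring bonds are drawn double, C3-C2 and C9-C6, and those two double bonds are joined through C6-C3, drawn single. C7 stands outside them: it bears the silyl group, through Si1, and one hydrogen, and it is a stereocentre as drawn. What sits on the other ring atoms? C2 bears a phenyl ring with a trifluoromethyl group in the meta position, and C3, C6 and C9 bear one hydrogen each. Silicon carries three hydrogens, and these stay on it in the product.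

Where does the silyl group go? To C9, the ring neighbour of C7 other than C2. Four ring bonds answer to that move. C9-C6 drops to a single bond, and C3-C2 drops to a single bond. C7-C2 rises to a double bond, and C6-C3 rises to a double bond.

And the product? C9 now bears Si1 and one hydrogen and is the stereocentre as drawn. C7 keeps its one hydrogen and is now a doubly bonded ring carbon beside C2, which still bears the phenyl ring.

Gas phase, electronic energies, barriers from the reactant at its lowest located minimum; the geometries come from B3LYP-D3(BJ)/def2-SVP. This step's barrier is 14.7 kcal/mol at B3LYP-D3(BJ)/def2-SVP and 14.3 kcal/mol at B3LYP-D3(BJ)/def2-TZVP: it moves by -0.4 kcal/mol. Eight of ten of the 212 steps of its class computed alike show a move between -0.5 kcal/mol and +0.3 kcal/mol, with a median of -0.1 kcal/mol: this step lies inside that span. Between B3LYP-D3(BJ)/def2-SVP and B3LYP-D3(BJ)/def2-TZVP the class's median move is small, -0.1 kcal/mol: on a next step of this class computed alike it is the allowance that counts: 0.4 kcal/mol around the barrier at B3LYP-D3(BJ)/def2-SVP with the median added, as in eight of ten or more of these steps. Tried on this step: 14.6 kcal/mol expected, 14.3 kcal/mol found at B3LYP-D3(BJ)/def2-TZVP: off by 0.3 kcal/mol, inside the allowance.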